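`C[C:9](=[CH2:6])[C:4](CC#N)=[N+:7]=[N-:8]`

Reading the drawing: diazo carbon C4 carries a cyanomethyl group, and bonded to it stands C9, which bears a methyl group and is doubly bonded to the methylene end C6: `C[C:9](=[CH2:6])[C:4](CC#N)=[N+:7]=[N-:8]>>C[C:9]1=[C:4](CC#N)[N:7]=[N:8][CH2:6]1`. As drawn, from left to right, this step is a 1,5-electrocyclisation of a vinyldiazo compound to a 3H-pyrazole. In the reactant the chain C6, C9, C4, N7, N8 runs from the methylene end to the terminal nitrogen, with a formal plus on N7 and a formal minus on N8. The bond to watch is C6-N8: it forms between the two chain ends and closes a ring of five atoms. C9-C4 rises to a double bond, and C6-C9 and C4-N7 each drop to a single bond. The product carries no formal charges, and C6 is now a saturated ring carbon bonded to C9 and N8. Barriers are heights above the reactant at its lowest located minimum; no structure was relaxed in a solvent model: each such model acts on the gas-phase geometries as they are; one level serves throughout, B3LYP-D3(BJ)/def2-SVP, and the energies are electronic. This step's barrier stands at 24.7 kcal/mol in a conductor-like polarizable continuum model of acetonitrile and at 24.1 kcal/mol in the SMD (solvation model based on density) continuum model of acetonitrile; that makes a shift of -0.6 kcal/mol. Across the 97 steps counted in this class, the barrier shifts by a median of -0.6 kcal/mol, in eight of ten steps by -0.7 kcal/mol to -0.3 kcal/mol; this step is one of the counted; it lies within that span. With a further step of the class in view, the estimate of the barrier in the SMD model of acetonitrile is the value in the conductor-like model of acetonitrile less 0.6 kcal/mol; the margin on that is 0.3 kcal/mol, the farthest that the span runs from its median; the margin is as wide as the shift scatters in the class and says nothing of a model's accuracy. Put to this step, the rule gives 24.7 kcal/mol less 0.6 kcal/mol, or 24.1 kcal/mol: to the tenth the barrier computed in the SMD model of acetonitrile; with nothing taken off the gap would be 0.6 kcal/mol.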